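Bonds to make and break, labels as in `FC(F)c1cc[c:1]([N:8]=[N+:4]=[N-:5])[n:7]c1>>FC(F)c1cc[c:1]2[n:8][n:4][n:5][n:7]2c1`: N7-N5 forms, C1-N8 gains double-bond character, and nothing breaks as drawn. As drawn, from left to right, this step is an azide-tetrazole ring closure.

Reactant, `[N-:5]=[N+:4]=[N:8][c:1]1ccc(C(F)F)c[n:7]1`: a pyridine ring carrying an azide group and a difluoromethyl group. The ring nitrogen is N7, and C1 is the ring carbon next to it that bears the azide. The azide chain runs N8, N4, N5: N8 is the atom on C1, N4 is the middle atom with the formal plus charge, and N5 is the end atom with the formal minus charge. N7 bears no substituent, and its other ring neighbour is an unsubstituted ring carbon. C1 has N7 on one side, another unsubstituted ring carbon on the other, and N8 as its third neighbour. The difluoromethyl group stands on the ring carbon across from C1, one ring atom away from N7's unsubstituted neighbour. That group is bonded to none of the reacting atoms.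

Product, `FC(F)c1cc[c:1]2[n:8][n:4][n:5][n:7]2c1`: a fused bicycle in which a five-membered ring of four nitrogens and one carbon shares an edge with the six-membered ring. N7 and C1 are the two atoms the rings have in common.

Reading the change along the atoms: N5, N4, N8, C1 and N7 form an open chain in the reactant. N7-N5 joins its two ends, so a ring closes. N7 then has three ring neighbours: C1, N5 and its unsubstituted ring carbon. N8 sits between C1 and N4, and N4-N5 remains a link in the new ring. The drawn product carries no formal charges. The difluoromethyl group stands on the same ring carbon on both sides of the arrow. Reactant and product have the same atoms, with one molecule on each side.

A bond's progress is the share made of its change in Wiberg bond order from end to end of the path; the energies, electronic, in the gas phase, at B3LYP-D3(BJ)/def2-SVP, count from the minimum at the reactant end of the path. 20.9 kcal/mol is the barrier, +2.4 kcal/mol the reaction energy. At the saddle point N7-N5 measures 1.97 Å (bond order 0.46). The 382 steps of its class, computed alike, have a median of 36% for how far the forming bond has come at the saddle point, and eight of ten lie between 23% and 39%; here it is 37%: this step lies inside that span. Up to a reaction energy of +0.9 kcal/mol, their median, these steps make up the half with the lower reaction energies, with saddle points at a median of 25%; the other half at 38%: in this class the bonds have come less far at the saddle points of the steps with the lower reaction energies; this step is of the half with the higher reaction energies. Three classes, computed alike and ordered by their median reaction energies, each with that median and, behind it, the median of how far the bonds have come at its saddle points: 1,461 steps of the kind a 1,3-dipolar cycloaddition of a nitrile oxide to an alkene: -34.6 kcal/mol, 26%; 43 steps of the kind a 4 pi electrocyclic ring closure of a pentadienyl cation: -19.5 kcal/mol, 29%; this step's own class, 382 steps: +0.9 kcal/mol, 36%. On a next step of this step's class allow for 13 points to either side of the class's median: eight of ten or more of its steps lie within that; less far the lower that next step's reaction energy. With the geometries unchanged, a better level, ωB97M-V/def2-TZVP, gives this step a reaction energy of -3.3 kcal/mol. In electronic energy the step is therefore downhill, not uphill. At ωB97M-V/def2-TZVP the median reaction energy for this step's class would be about -5 kcal/mol in place of +0.9 kcal/mol, so over half of the steps counted for it are downhill, not uphill. At ωB97M-V/def2-TZVP the median reaction energy for the 1,3-dipolar cycloaddition of a nitrile oxide to an alkene would be about -45 kcal/mol in place of -34.6 kcal/mol.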